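We begin with what the forecaster had on the board: the structures, the bonds that change, the level and the medium, and no number from the calculation. Let us write the reaction out as it stood there: `C[O:4][CH3:2].C=C[N:1]([NH2:6])[NH2:7]>>[CH4:2].C[OH:4].[H]/[N:7]=[N+:1](/C=C)[NH-:6]`. Partner A is `C=C[N:1]([NH2:6])[NH2:7]`, which bears N1, N6, N7, H6 and H7, and partner B is `C[O:4][CH3:2]`, which bears C2 and O4.

Reading the drawing ourselves, we see two bonds form, O4-H6 and C2-H7, and three break, N6-H6, C2-O4 and N7-H7. H6 leaves N6 for O4, and H7 leaves N7 for C2. The ether comes apart, and the two pieces leave as methane and methanol. N1 keeps its vinyl group and ends with a formal positive charge, N6 ends with a formal negative charge, and N1-N7 rises to a double bond. At the transition state the reacting atoms form a ring of seven atoms: N1, N6, H6, O4, C2, H7 and N7.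

The forecaster reasoned that nothing in this step would be easy. It argued that the carbon-oxygen bond of the ether would be very strong and that the ether carbon would have no leaving-group assistance. It thought that a nitrogen-hydrogen bond would be a poor source of hydride. The forecaster pictured a carbocation-like methyl fragment quenched by a hydride-like H7, and it pictured a methoxide-like fragment quenched by H6 as a proton. It judged the product a high-energy zwitterion and the step uphill, and it concluded that the transition state would be late. The forecaster reasoned that all this should show in the height of the barrier, and it guessed a figure for it. It expected both nitrogen-hydrogen bonds to be stretched already at the transition state. The forecaster argued that N7-H7 should be stretched more than N6-H6. It reasoned that N7-H7 would deliver a hydride-like hydrogen to carbon around the seven-membered arrangement, while N6-H6 should pass a proton to oxygen over a shorter approach. It guessed a length for each of the two.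

Now we turn to the calculation. Barriers are counted from the complex of the two partners; unless something else is named they are given in electronic energy, in the gas phase, at ωB97M-V/def2-TZVP//B3LYP-D3(BJ)/def2-SVP.

What does bending the two partners cost at the saddle point? The electronic distortion energy of partner B at B3LYP-D3(BJ)/def2-SVP in the gas phase, 88.4 kcal/mol, is larger than that of partner A, 16.1 kcal/mol. The attraction between them enters the balance as well: the 16.1 kcal/mol of electronic energy to distort partner A, the 88.4 kcal/mol of electronic energy to distort partner B and the electronic interaction energy of -31.9 kcal/mol between them add up to the barrier of 72.6 kcal/mol in electronic energy above the separated molecules at B3LYP-D3(BJ)/def2-SVP in the gas phase. And the barrier we came for? The calculation arrives at a 95.5 kcal/mol barrier in electronic energy above the complex of the two partners at ωB97M-V/def2-TZVP//B3LYP-D3(BJ)/def2-SVP in the gas phase. The blind forecast of 75.0 kcal/mol for the barrier in electronic energy above the complex of the two partners at ωB97M-V/def2-TZVP//B3LYP-D3(BJ)/def2-SVP in the gas phase lies 20.5 kcal/mol under the calculated value.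

Let us go to the hydrogens on the board. We take the one on N6, with N6-H6 measuring 1.03 Å at the reactant end of the path and N6-H6 measuring 1.08 Å at the transition state. The forecast of 1.30 Å for N6-H6 is 0.22 Å longer than the calculated value.

The hydrogen on N7 comes with N7-H7 measuring 1.03 Å at the reactant end of the path and N7-H7 measuring 1.17 Å at the transition state. The forecast of 1.40 Å for N7-H7 is 0.23 Å longer than the calculated value.

The ether bond has C2-O4 measuring 1.41 Å at the reactant end of the path and C2-O4 measuring 2.27 Å at the transition state. For the hydrogen arriving on O4 the optimised structures give O4-H6 measuring 1.55 Å and O4-H6 measuring 0.98 Å at the product end of the path. On C2 we write down C2-H7 measuring 1.49 Å at the transition state and C2-H7 measuring 1.10 Å at the product end of the path.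

We want bond orders and charges next. The bond orders are of Wiberg's kind, in the IAO basis and the charges are IAO charges, at B3LYP-D3(BJ)/def2-SVP. The two nitrogen-hydrogen bonds show an N6-H6 bond order of 0.72 at the transition state and an N7-H7 bond order of 0.60. The ether bond stands at a C2-O4 bond order of 0.32. The two new bonds show an O4-H6 bond order of 0.20 and a C2-H7 bond order of 0.32. Around N1 we note an N1-N6 bond order of 1.05 and an N1-N7 bond order of 1.16.

Which way does charge travel? Partner A has given up 0.34 e of charge at the transition state, and partner B has taken up 0.34 e of charge at the transition state. Inside partner B, O4 carries -0.38 e on O4 at the reactant end of the path and -0.55 e on O4 at the transition state. Its neighbour C2 carries -0.17 e on C2 at the reactant end of the path and -0.39 e on C2 at the transition state. The forecaster's picture of a carbocation-like methyl fragment is not borne out by these charges: C2 grows more negative. On the orbital side of the board, the gap from the HOMO of partner B to the LUMO of partner A at B3LYP-D3(BJ)/def2-SVP, 7.6 eV, is larger than the gap from the HOMO of partner A to the LUMO of partner B at B3LYP-D3(BJ)/def2-SVP, 7.1 eV.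

How far has each bond come? C2-O4 has covered 67% of the way to its product bond order at the transition state, and N6-H6 has covered 22% of the way to its product bond order. For the other hydrogen, N7-H7 has covered 34% of the way to its product bond order. On the receiving side, O4-H6 has covered 23% of the way to its product bond order, and C2-H7 has covered 33% of the way to its product bond order. Along the path C2-O4 changes before N6-H6. Around H6, along the path O4-H6 and N6-H6 change together. The path runs in one stage, with a synchronicity of 0.78 at the transition state. The several forming and breaking bonds have made 36% of their change in bond order on average at the transition state. The blind forecast that the transition state would be late does not hold: this is an early transition state.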